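On the left of `CCC(=O)[N-:8][N+:1](C)=[CH2:9].C[CH:5]=[CH2:3]>>CCC(=O)[N:8]1[N:1](C)[CH2:9][CH2:3][C@@H:5]1C`, N8 carries the formal negative charge and a propanoyl group, while its neighbour N1 carries the formal positive charge and a methyl group and is double-bonded to C9, a methylene end. As drawn, from left to right, this step is a 1,3-dipolar cycloaddition of an azomethine imine to an alkene. The three atoms N8, N1 and C9 make up the dipole, with N1 as its middle atom and N8 and C9 as its two ends. The alkene is propene: C3 is its terminal methylene carbon, and C5 is its inner carbon, bearing one hydrogen and a methyl group. Two bonds form between the partners: C9-C3 forms between the two methylene carbons, and N8-C5 forms between the acylated nitrogen and the methyl-bearing carbon. Within the partners, C9-N1 drops to a single bond, and C3-C5 drops to a single bond. The product is an uncharged, saturated five-membered ring of N8, N1, C9, C3 and C5, in which C5 is a stereocentre bearing its methyl group, a hydrogen and the new bond to N8. Barriers from the separated molecules, in electronic energy, in the gas phase, on geometries optimised at B3LYP-D3(BJ)/def2-SVP. The barrier of this step: 5.5 kcal/mol at B3LYP-D3(BJ)/def2-SVP; 9.1 kcal/mol at B3LYP-D3(BJ)/def2-TZVP; the move, +3.6 kcal/mol. In its class 339 steps are computed alike, median move +4.9 kcal/mol; the middle eight tenths reach from +3.8 kcal/mol to +6.1 kcal/mol: this step lies under the lower end of that span. Take what B3LYP-D3(BJ)/def2-SVP gives for the barrier of a next step computed alike, add the class's median, and the result estimates the B3LYP-D3(BJ)/def2-TZVP barrier within an allowance of 1.2 kcal/mol: the sum lay that near in eight of ten or more of the steps counted. This step's own two misses: 3.6 kcal/mol with nothing added, 1.3 kcal/mol with the median added (10.4 kcal/mol against 9.1 kcal/mol); the second is outside the allowance. The 339 steps counted include this step.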